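Exam question: for the step `CC(=O)O/[CH:7]=[CH:4]/[CH:8]=[CH2:9].C1CC1[CH:3]=[S:2]>>CC(=O)O[C@@H:7]1[CH:4]=[CH:8][CH2:9][C@H:3](C2CC2)[S:2]1`, what does each change of level of theory do to the barrier, and how high is that barrier at each level?

The ring of atoms in which the bonds change has six members at the saddle point: C9, C8, C4, C7, S2 and C3. The transition state is endo, with cyclopropyl as the reference group.

The step drawn here, read from left to right, is a hetero-Diels-Alder reaction of a diene with a thiocarbonyl compound.

The structures say which bonds are involved. In the diene, the ester oxygen stands on C7 and C9 is the methylene end of the chain. In the partner, C3 carries the cyclopropyl group and is joined to S2 by a double bond. Two bonds form, C9-C3 and C7-S2. In the same step C3-S2 drops to a single bond, C9-C8 drops to a single bond and C4-C7 drops to a single bond, while C8-C4 rises to a double bond. The drawn product is a six-membered ring containing sulfur, with the ester oxygen on C7 and the cyclopropyl group on C3.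

The saddle point and the minima on both sides were optimised at B3LYP-D3(BJ)/def2-SVP in the gas phase. Every other level here is a single point on those structures. What does going from the geometry's own level to each of the others do to the barrier? How high is the barrier at each level? And what is the reaction energy at each? Unless the sentence names something else, read every energy as electronic energy at B3LYP-D3(BJ)/def2-SVP in the gas phase and every barrier as measured from the separated molecules.

Begin with the shifts. Staying with the basis set of the geometry, in electronic energy in the gas phase, the change from B3LYP-D3(BJ)/def2-SVP to B3LYP/def2-SVP//B3LYP-D3(BJ)/def2-SVP raises the barrier, counted from the separated molecules, by 10.4 kcal/mol. Another functional on that basis set comes next, and in electronic energy in the gas phase, the change from B3LYP-D3(BJ)/def2-SVP to PBE0-D3(BJ)/def2-SVP//B3LYP-D3(BJ)/def2-SVP lowers the barrier, counted from the separated molecules, by 1.3 kcal/mol. With functional and basis set both exchanged, in electronic energy in the gas phase, the change from B3LYP-D3(BJ)/def2-SVP to M06-2X/6-311+G(d,p)//B3LYP-D3(BJ)/def2-SVP raises the barrier, counted from the separated molecules, by 4.1 kcal/mol. Finally, for a change of basis set alone, in electronic energy in the gas phase, the change from B3LYP-D3(BJ)/def2-SVP to B3LYP-D3(BJ)/6-31G(d)//B3LYP-D3(BJ)/def2-SVP moves the barrier, counted from the separated molecules, by 0.2 kcal/mol: the two values count as about the same.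

Now the barriers themselves, starting from the geometry's own level, where the calculation yields a barrier of 5.6 kcal/mol above the separated molecules, in electronic energy at B3LYP-D3(BJ)/def2-SVP in the gas phase. Taking the single points in the same order, the calculation next gives a barrier of 16.0 kcal/mol above the separated molecules, in electronic energy at B3LYP/def2-SVP//B3LYP-D3(BJ)/def2-SVP in the gas phase. The second single point brings a barrier of 4.3 kcal/mol above the separated molecules, in electronic energy at PBE0-D3(BJ)/def2-SVP//B3LYP-D3(BJ)/def2-SVP in the gas phase. Then comes a barrier of 9.7 kcal/mol above the separated molecules, in electronic energy at M06-2X/6-311+G(d,p)//B3LYP-D3(BJ)/def2-SVP in the gas phase. The series of barriers closes with a barrier of 5.8 kcal/mol above the separated molecules, in electronic energy at B3LYP-D3(BJ)/6-31G(d)//B3LYP-D3(BJ)/def2-SVP in the gas phase.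

The remaining question concerns the two ends of the step, the open molecules on one side and the closed ring on the other. For the geometry's own level, the calculation yields a reaction energy that comes to -37.6 kcal/mol between the separate, relaxed molecules of the two sides, in electronic energy at B3LYP-D3(BJ)/def2-SVP in the gas phase. The single points, in the same order, begin with a reaction energy that comes to -26.7 kcal/mol between the separate, relaxed molecules of the two sides, in electronic energy at B3LYP/def2-SVP//B3LYP-D3(BJ)/def2-SVP in the gas phase. Next stands a reaction energy that comes to -46.4 kcal/mol between the separate, relaxed molecules of the two sides, in electronic energy at PBE0-D3(BJ)/def2-SVP//B3LYP-D3(BJ)/def2-SVP in the gas phase. After that comes a reaction energy that comes to -39.0 kcal/mol between the separate, relaxed molecules of the two sides, in electronic energy at M06-2X/6-311+G(d,p)//B3LYP-D3(BJ)/def2-SVP in the gas phase. The series closes with a reaction energy that comes to -36.1 kcal/mol between the separate, relaxed molecules of the two sides, in electronic energy at B3LYP-D3(BJ)/6-31G(d)//B3LYP-D3(BJ)/def2-SVP in the gas phase.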